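`CC(=O)[CH:3]=[N+:2]=[N-:5].CN(C)[C:9]#[N:1]`

How high is the barrier of this step, and how far does that number depend on the level of theory?

The ring of atoms in which the bonds change has five members at the saddle point, C3, N2, N5, N1 and C9, and we can find each of them in the reaction as drawn: `CC(=O)[CH:3]=[N+:2]=[N-:5].CN(C)[C:9]#[N:1]>>CC(=O)[C@@H:3]1[N:2]=[N:5][N:1]=[C:9]1N(C)C`. Let us take the left side slowly. In the diazo compound, C3 carries a hydrogen and the acetyl group and is joined to N2, and N2 is joined to the end atom N5. In the nitrile, C9 carries the dimethylamino group and is triple-bonded to N1. Two bonds form: C3-C9 joins a carbon of one molecule to the carbon of the other, and N5-N1 joins a nitrogen of one to the nitrogen of the other. C3-N2 drops to a single bond. C9-N1 is drawn as a double bond on the right side. The step drawn here, read from left to right, is a 1,3-dipolar cycloaddition of a diazo compound to a nitrile.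

Your question needs one set of structures to stand on. The saddle point and the minima on both sides were optimised at B3LYP-D3(BJ)/def2-SVP, and every other level in this answer is a single point on those geometries. That leaves four plain questions. How high is the barrier at the geometry's own level? What do the other levels give? What happens to the reaction energy from level to level? And how far does each barrier stand from the first one? The level is B3LYP-D3(BJ)/def2-SVP in the gas phase and the energies are given in electronic energy, unless something else is named; a barrier is counted from the separated molecules.

Begin with the geometry's own level, where the step has a barrier of 19.9 kcal/mol in electronic energy above the separated molecules at B3LYP-D3(BJ)/def2-SVP in the gas phase. Another basis set on the same functional gives a barrier of 18.3 kcal/mol in electronic energy above the separated molecules at B3LYP-D3(BJ)/6-31G(d)//B3LYP-D3(BJ)/def2-SVP in the gas phase. Another functional, on the basis set of the geometry, gives a barrier of 19.0 kcal/mol in electronic energy above the separated molecules at PBE0-D3(BJ)/def2-SVP//B3LYP-D3(BJ)/def2-SVP in the gas phase. The last single point, with a third functional and a third basis set, gives a barrier of 23.7 kcal/mol in electronic energy above the separated molecules at ωB97M-V/def2-TZVP//B3LYP-D3(BJ)/def2-SVP in the gas phase.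

Now the right side of the reaction, taken in the same order. The geometry's own level shows a reaction energy of -18.2 kcal/mol in electronic energy between the separate, relaxed molecules of the two sides at B3LYP-D3(BJ)/def2-SVP in the gas phase. The next single point shows a reaction energy of -20.3 kcal/mol in electronic energy between the separate, relaxed molecules of the two sides at B3LYP-D3(BJ)/6-31G(d)//B3LYP-D3(BJ)/def2-SVP in the gas phase. The one after it shows a reaction energy of -26.8 kcal/mol in electronic energy between the separate, relaxed molecules of the two sides at PBE0-D3(BJ)/def2-SVP//B3LYP-D3(BJ)/def2-SVP in the gas phase. The last one shows a reaction energy of -20.0 kcal/mol in electronic energy between the separate, relaxed molecules of the two sides at ωB97M-V/def2-TZVP//B3LYP-D3(BJ)/def2-SVP in the gas phase.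

Back to the barrier, then, and to the distance of each single point from the geometry's own level. Going from B3LYP-D3(BJ)/def2-SVP to B3LYP-D3(BJ)/6-31G(d)//B3LYP-D3(BJ)/def2-SVP, in electronic energy in the gas phase, lowers the barrier, counted from the separated molecules, by 1.6 kcal/mol. As for the next level, going from B3LYP-D3(BJ)/def2-SVP to PBE0-D3(BJ)/def2-SVP//B3LYP-D3(BJ)/def2-SVP, in electronic energy in the gas phase, moves the barrier, counted from the separated molecules, by 0.9 kcal/mol, which counts as about the same. Finally, going from B3LYP-D3(BJ)/def2-SVP to ωB97M-V/def2-TZVP//B3LYP-D3(BJ)/def2-SVP, in electronic energy in the gas phase, raises the barrier, counted from the separated molecules, by 3.8 kcal/mol.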